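In the reactions `c1(OC)c(c(cc(c1)Cc1[c:6]([Cl:3])nc(nc1N)N)OC)OC.[O-:5]C(C)C>>[O:5](C(C)C)[c:6]1nc(N)nc(c1Cc1cc(OC)c(c(c1)OC)OC)N.[Cl-:3]` and `O(c1c(OC)cc(Cc2[c:6]([Cl:3])nc(N)nc2N)cc1OC)C.[c:2]1(ccc(cc1)F)[O-:5]>>O(c1c(c(OC)cc(c1)Cc1c(nc(n[c:6]1[O:5][c:2]1ccc(F)cc1)N)N)OC)C.[Cl-:3]`, what does replacing the 4-fluorophenoxide by the isopropoxide do to the barrier and to the transition state? Each step is an attack of an anionic nucleophile on an aromatic carbon that carries a halogen.

In both reactions the bond C6-O5 has to form and the bond C6-Cl3 has to break. C6 is the ring carbon of the substrate `n1c(N)c([c:6](nc1N)[Cl:3])Cc1cc(OC)c(c(c1)OC)OC` that bears Cl3; its ring neighbours are a nitrogen and the carbon carrying the methylene link to the trimethoxyphenyl ring. The two remaining ring carbons each bear an amino group. The substrate is common to both members, C6 and Cl3 included.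

What is changed is the partner, and with it O5. In `[O-:5]C(C)C`, O5 carries the negative charge and is bonded to a carbon with two methyl groups. In `c1c[c:2]([O-:5])ccc1F`, O5 carries the negative charge and is bonded to C2 of a benzene ring, with fluorine on the ring carbon opposite C2. How high is the barrier with each partner? How long is each of the two bonds at each transition state?

Now the energies: the scale is gas-phase electronic energy, from the two partners' complex. Both energies and geometries were produced by OrbMol v2, which is a neural network potential. In the calculation, from the 4-fluorophenoxide member to the isopropoxide member the barrier goes down by 15.4 kcal/mol, from 16.9 kcal/mol to 1.5 kcal/mol. The start is one located arrangement of the partners, in one conformer, which need not be the lowest.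

O5 is the atom that the change touches. The bond to ask about next is C6-O5: how far does O5 stand from C6 at each transition state? In the optimised structures, C6-O5 at the transition state of the isopropoxide member, 2.14 Å, is longer than that bond at the transition state of the 4-fluorophenoxide member, 1.84 Å. Cl3 sits on the part of the reactants common to both members. Does the change of partner reach the breaking bond C6-Cl3 as well? For this bond, C6-Cl3 at the transition state of the isopropoxide member, 1.77 Å, is shorter than that bond at the transition state of the 4-fluorophenoxide member, 1.82 Å.

In the products `COc1c(OC)c(OC)cc(c1)Cc1[c:6]([O:5]C(C)C)nc(nc1N)N` and `c1(c(OC)cc(cc1OC)Cc1[c:6](nc(N)nc1N)[O:5][c:2]1ccc(cc1)F)OC`, O5 is bonded to C6, and Cl3 has left as chloride, `[Cl-]`. How do the two members compare over the whole step? Here, the reaction energy between the path's two minima, where the products lie together as one complex for the 4-fluorophenoxide member, -15.5 kcal/mol, is higher than that for the isopropoxide member, -47.5 kcal/mol. The potential was fitted to ωB97M-V with def2-TZVPD. The energy of the saddle point was lowered by three tenths of a kcal/mol, a shift fitted to DFT on like steps.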